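Start with what hangs on the reacting atoms in `C/[CH:5]=[C:8](\C)[O:1][N:9](O)[CH3:4]`. N9 carries three things: the methyl group C4, a hydroxyl group, and O1. O1 in turn sits on C8, an alkene carbon that also bears a methyl group. C8 is double bonded to C5, and C5 has one hydrogen and a methyl group of its own. In the product `C[CH:5](/[C:8](C)=[O+:1]\[N-:9]O)[CH3:4]` the methyl C4 stands on C5. So C4-N9 breaks and C4-C5 forms. C8-C5 drops to a single bond, and C8-O1 rises to a double bond. O1 stays attached to N9 throughout, and as drawn the product has a positive formal charge on O1 and a negative one on N9.

What would one make of this from the drawings alone? The forecaster reasoned that a methyl group is a poor migrator, that it has no good orbital route across the span from N9 to C5, and that the charge-separated product lies high in energy. The forecaster expected a very high barrier on those three counts. The forecaster argued that a high-lying product should put the transition state late. The forecaster mistook the bond from nitrogen to the methyl group for the weakest link, though O1-N9 is weaker, and so thought that the breaking of C4-N9 would run ahead of the making of the new carbon-carbon bond. The forecaster pictured a single transition state with no intermediate on the way, so that the path would run in one stage.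

Now to the path itself, from the reactant end. On conventions, the level is B3LYP-D3(BJ)/def2-SVP in the gas phase and the energies are given in electronic energy, unless something else is named; a barrier is counted from the minimum at the reactant end of the path. Also, bond orders are Wiberg bond orders in the IAO basis and charges are IAO charges.

The thing to watch is the methyl carbon C4 and its two distances, one to N9 and one to C5. At a point on the way up, 23% into the stretch of the path in which the bonds change, the electronic energy at B3LYP-D3(BJ)/def2-SVP in the gas phase stands at 48.7 kcal/mol above the minimum at the reactant end of the path; C4-C5 is 2.52 Å long (bond order 0.08), C4-N9 is 1.91 Å long (0.80).

Where is the top of the hill? In the calculation the transition state lies at 58% of the stretch of the path in which the bonds change. On that position, the blind forecast that the transition state would be late does not hold: judged by how far the bond changes have come, the transition state is central.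

How high is it? The path tops out with a barrier in electronic energy above the minimum at the reactant end of the path at B3LYP-D3(BJ)/def2-SVP in the gas phase that comes to 64.9 kcal/mol. A single-point energy on the same geometries yields a barrier in electronic energy above the minimum at the reactant end of the path at ωB97M-V/def2-TZVP//B3LYP-D3(BJ)/def2-SVP in the gas phase that comes to 71.2 kcal/mol. Concerning the height, the blind forecast of 42.0 kcal/mol for the barrier in electronic energy above the minimum at the reactant end of the path at B3LYP-D3(BJ)/def2-SVP in the gas phase lies 22.9 kcal/mol under the calculated value.

Next, the two bonds to the travelling methyl group. For the bond to nitrogen, C4-N9 reaches half of its change at 52% of the stretch of the path in which the bonds change. For the bond to carbon, C4-C5 reaches half of its change at 61% of that stretch. As to the sequence, the blind forecast that C4-N9 would change before C4-C5 along the path has the numbers leaning for it: they put C4-N9 ahead, though not by enough on every measure for a firm call.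

Does the path pause anywhere between the two ends? The forecast that the path would run in one stage holds: the path has a single stage.

What remains is to look at C4 once more near the product end, again through its distances to C5 and N9. There, 97% into the stretch of the path in which the bonds change, the electronic energy at B3LYP-D3(BJ)/def2-SVP in the gas phase stands at 43.9 kcal/mol above the minimum at the reactant end of the path; C4-C5 is 1.67 Å long (bond order 0.92), C4-N9 is 2.42 Å long (0.08).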